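Two molecules meet in this step: partner A is `[O:7]=[c:4]1[nH:6]cccc1Cl`, which bears H6, C4, N6 and O7, and partner B is `[OH2:5]`, which bears H5 and O5. Their frontier orbitals open the reading, and partner A brings the HOMO of partner A at -6.5 eV at B3LYP-D3(BJ)/ma-def2-SVP (with p functions on hydrogen) and the LUMO of partner A at -1.8 eV at B3LYP-D3(BJ)/ma-def2-SVP (with p functions on hydrogen). Partner B brings the HOMO of partner B at -8.8 eV at B3LYP-D3(BJ)/ma-def2-SVP (with p functions on hydrogen) and the LUMO of partner B at 1.2 eV at B3LYP-D3(BJ)/ma-def2-SVP (with p functions on hydrogen). Which filled orbital lies closer to the other partner's empty one? Here the gap from the HOMO of partner A to the LUMO of partner B at B3LYP-D3(BJ)/ma-def2-SVP (with p functions on hydrogen), 7.7 eV, is larger than the gap from the HOMO of partner B to the LUMO of partner A at B3LYP-D3(BJ)/ma-def2-SVP (with p functions on hydrogen), 7.1 eV.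

Now the drawing: `Clc1ccc[nH:6][c:4]1=[O:7].[OH2:5]>>Clc1ccc[n:6][c:4]1[OH:7].[OH2:5]`. As drawn, from left to right, this step is a tautomerisation by a 1,3-proton shift over one relay molecule.

Partner A is a six-membered ring. On the left, H6 sits on the ring nitrogen N6, and C4, next to N6, carries O7 as a carbonyl oxygen. The chlorine stands on the other ring neighbour of C4. On the right, the former H5 sits on O7 and the former H6 sits on O5. Two bonds form, H6-O5 and O7-H5, and two break, H6-N6 and O5-H5. C4-O7 drops to a single bond. Partner B takes one hydrogen and hands over another.

That leaves plain questions. How long are these four bonds at the transition state, and how far has each come? Does charge pass between the partners? What does it cost to bend each partner into shape? How high is the climb, and where does the step end?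

The path opens with an H6-N6 distance of 1.03 Å at the reactant end of the path and an O5-H5 distance of 0.99 Å. The optimised saddle point has H6-O5 at 1.18 Å and O7-H5 at 1.25 Å and H6-N6 at 1.34 Å and O5-H5 at 1.19 Å at the transition state. Of the two new bonds, O7-H5 at the transition state, 1.25 Å, is longer than H6-O5, 1.18 Å.

For how far each bond has come, a definition is needed: by bond order is meant the Wiberg bond order in the IAO basis, by charge the IAO charge, at B3LYP-D3(BJ)/ma-def2-SVP (with p functions on hydrogen). Taking the new bonds, H6-O5 has made 57% of its change in bond order at the transition state, and O7-H5 has made 49% of its change in bond order. For the old bonds, H6-N6 has made 56% of its change in bond order, and O5-H5 has made 47% of its change in bond order. Over all four, the four forming and breaking bonds have made 52% of their change in bond order on average. The transition state is central. The ring carbonyl shows a bond order of 1.29 for C4-O7 at the transition state. Along the path the bonds change in one stage.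

And the charge between the partners? In the calculation, partner A has taken up 0.04 e of charge at the transition state, and partner B has given up 0.04 e of charge at the transition state.

Now the energies. Unless something else is named, barriers are counted from the separated molecules and given in free energy (low modes after Grimme, 1 M), in a conductor-like polarizable continuum model of water, at ωB97M-V/def2-TZVP//B3LYP-D3(BJ)/ma-def2-SVP (with p functions on hydrogen); the geometries were optimised in that medium too.

What does the bending cost each partner? The calculation finds that the electronic distortion energy of partner B at B3LYP-D3(BJ)/ma-def2-SVP (with p functions on hydrogen) in a conductor-like polarizable continuum model of water, 19.5 kcal/mol, is smaller than that of partner A, 33.1 kcal/mol. Against this bending cost stands an electronic interaction energy of -42.2 kcal/mol between the two distorted partners at the transition state at B3LYP-D3(BJ)/ma-def2-SVP (with p functions on hydrogen) in a conductor-like polarizable continuum model of water.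

How high is the climb? The computed step has a 16.9 kcal/mol barrier above the separated molecules, in free energy (low modes after Grimme, 1 M) at ωB97M-V/def2-TZVP//B3LYP-D3(BJ)/ma-def2-SVP (with p functions on hydrogen) in a conductor-like polarizable continuum model of water.

Where does the step end? It closes with a reaction energy that comes to 4.8 kcal/mol between the separate, relaxed molecules of the two sides, in free energy (low modes after Grimme, 1 M) at ωB97M-V/def2-TZVP//B3LYP-D3(BJ)/ma-def2-SVP (with p functions on hydrogen) in a conductor-like polarizable continuum model of water.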